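`C[B:7](C)[O:9][C:2](C(F)(F)F)=[CH2:6].[CH2:1]=[O:3]>>C[B:7](C)[O:3][CH2:1][CH2:6][C:2](C(F)(F)F)=[O:9]`

`C[B:7](C)[O:9][C:2](c1cccc(F)c1)=[CH2:6].[CH2:1]=[O:3]>>C[B:7](C)[O:3][CH2:1][CH2:6][C:2](c1cccc(F)c1)=[O:9]`

Taken from left to right as drawn, each of the two reactions is an aldol addition of a boron enolate to an aldehyde over a ring of six in which boron passes from the enolate's oxygen to the aldehyde's.

The trifluoromethyl member and the 3-fluorophenyl member share the aldehyde on the left-hand side: formaldehyde, with C1 double-bonded to O3. They also share the boron end of the second molecule on that side, where B7 carries two methyl groups and sits on O9. O9 stands on C2, and C2 is double-bonded to the methylene carbon C6. The right-hand side of each reaction is a single open-chain molecule. Read from boron, it runs B7, O3, C1, C6, C2, and C2 now carries O9 as a ketone oxygen. In both members, two bonds are new on the right: C6-C1, which joins the two molecules, and B7-O3. O9-B7 is gone. C2-O9 rises to a double bond, while C6-C2 and O3-C1 each drop to a single bond. The group on C2 is what differs: the trifluoromethyl member has a trifluoromethyl group there, the 3-fluorophenyl member a 3-fluorophenyl group. On the left-hand side that group stands on the alkene carbon that also bears O9; on the right-hand side it stands on the ketone carbon. On both sides it sits directly on C2, an atom whose bonds change. In the 3-fluorophenyl member the fluorine lies further off, on the ring position two atoms along from the carbon bonded to C2.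

Gas phase and electronic energy are common to the four reaction energies; reactants and products keep the structures optimised at B3LYP-D3(BJ)/def2-SVP, at whichever level their energy is computed; a difference of 1.0 kcal/mol or less is too close to call; above that, the lower reaction energy is the more negative or less positive one; right-hand side less left-hand side, taken between the separate, relaxed molecules of the two sides: that is either member's reaction energy.

The trifluoromethyl member's reaction energy at B3LYP-D3(BJ)/def2-SVP amounts to -31.8 kcal/mol, the 3-fluorophenyl member's to -36.7 kcal/mol; the 3-fluorophenyl member's reaction energy is the lower of the two, by 4.9 kcal/mol.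

The reaction energies at ωB97M-V/def2-TZVP are -30.8 kcal/mol (the trifluoromethyl member) and -34.7 kcal/mol (the 3-fluorophenyl member): a difference of 3.9 kcal/mol, and the 3-fluorophenyl member lies lower.

Subtracting the trifluoromethyl member's reaction energy from the 3-fluorophenyl member's gives the energy of a formal exchange: the 3-fluorophenyl member's reaction forwards, the trifluoromethyl member's backwards.

Between B3LYP-D3(BJ)/def2-SVP and ωB97M-V/def2-TZVP the shifts in reaction energy are +1.0 kcal/mol for the trifluoromethyl member, +2.0 kcal/mol for the 3-fluorophenyl member; with its sign, the difference is -4.9 kcal/mol before and -3.9 kcal/mol after the change, 1.0 kcal/mol apart.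

In this class, where 43 pairs of 38 reactions are counted, the median shift of a reaction energy is 1.4 kcal/mol in size, the median change of a difference 0.3 kcal/mol; eight in ten differences change by 0.8 kcal/mol or less; a lower member is named at B3LYP-D3(BJ)/def2-SVP in 29 pairs; at ωB97M-V/def2-TZVP that member stays lower in 27, gives way in none, and the call is too close in 2; this pair was itself counted for the class.

For one more pair from the class, carry the difference at B3LYP-D3(BJ)/def2-SVP over unchanged; eight times out of ten the difference at ωB97M-V/def2-TZVP lies within 0.8 kcal/mol of that; of the 29 ranked pairs the ranking survives in 27; single reaction energies are shifted at least twice as much, 1.4 kcal/mol against 0.3 kcal/mol in the median; the 0.8 kcal/mol reflects how the differences scatter, not how accurate either level is.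

The rule, applied to this pair, misses by 1.0 kcal/mol, outside the 0.8 kcal/mol allowed; at B3LYP-D3(BJ)/def2-SVP as at ωB97M-V/def2-TZVP, the lower reaction energy belongs to the 3-fluorophenyl member.

How often such an estimate holds was counted on some computed cases of the class; for further cases it may hold less often.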